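`COc1ccc([C:6](=O)[O:2]/[C:8](C)=[N:7]/C)cc1>>COc1ccc([C:6](=O)[N:7](C)[C:8](C)=[O:2])cc1`

`C/[N:7]=[C:8](\C)[O:2][C:6](=O)c1ccccc1Cl>>C[N:7]([C:8](C)=[O:2])[C:6](=O)c1ccccc1Cl`

Each of the two reactions drawn here, read from left to right, is a Mumm rearrangement.

The one change between the two structures is the aryl ring on C6: the 4-methoxyphenyl member carries a 4-methoxyphenyl ring there, and the 2-chlorophenyl member carries a 2-chlorophenyl ring. The rest of the two drawings is identical. Each reactant has a bridging oxygen, O2, between two carbons. On one side of O2 stands C6, a carbonyl carbon that bears the aryl ring. On the other side stands C8, which carries a methyl group and a double bond to N7, and N7 has a methyl group of its own.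

The bond changes are the same in both members. N7-C6 forms and O2-C6 breaks, so the aroyl unit ends up on nitrogen. C8-O2 rises to a double bond, and C8-N7 drops to a single bond. N7 then has three single bonds to carbon: to its methyl group, to C6 and to C8. Each product is an imide with two carbonyl groups on N7: one at C6 with the aryl ring, and one at C8 with its methyl group, O2 being the carbonyl oxygen of C8.

The changed group sits directly on C6, an atom where one bond forms and one breaks. The ring substituents are a few atoms away: the methoxy group stands on the ring carbon opposite the one attached to C6, and the chlorine on the ring carbon next to it.

The energies in both media rest on the geometries optimised in the gas phase; the two barriers have the same kind of zero: the reactant at its lowest located minimum; at 1.0 kcal/mol or less a gap counts as too close to call; all barriers here are electronic energies from one level, B3LYP-D3(BJ)/def2-SVP.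

In the gas phase one finds a barrier of 21.9 kcal/mol for the 4-methoxyphenyl member and of 17.3 kcal/mol for the 2-chlorophenyl member: the two lie 4.6 kcal/mol apart, and the 2-chlorophenyl member has the lower barrier.

The 4-methoxyphenyl member comes to a barrier of 20.3 kcal/mol in a conductor-like polarizable continuum model of acetonitrile, the 2-chlorophenyl member to one of 16.0 kcal/mol; between the two lies a gap of 4.3 kcal/mol, the 2-chlorophenyl member being the lower.

The change from the gas phase to the conductor-like model of acetonitrile moves the 4-methoxyphenyl member's barrier by -1.6 kcal/mol and the 2-chlorophenyl member's by -1.3 kcal/mol; the gap between the two, counted as the 2-chlorophenyl member's barrier less the 4-methoxyphenyl member's, changes from -4.6 kcal/mol to -4.3 kcal/mol, by 0.3 kcal/mol.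

With 141 pairs of 117 reactions of this class counted, 0.7 kcal/mol is the median size of a barrier's move and 0.5 kcal/mol that of a gap's; eight of ten gaps move by 1.1 kcal/mol or less; the order that is called in the gas phase, in 74 pairs, stands in the conductor-like model of acetonitrile in 55, is turned round in none and is too close to call in 19; this pair is among those counted.

As for a further pair of this class, the gap in the conductor-like model of acetonitrile is estimated as the gap in the gas phase, plus or minus 1.1 kcal/mol in eight cases of ten; a single barrier moves further, though by less than twice as much: 0.7 kcal/mol in the median against 0.5 kcal/mol; how true the continuum model is lies outside these numbers.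

Here the gap moves by 0.3 kcal/mol, which is within the allowance of 1.1 kcal/mol; the pair's order holds: the 2-chlorophenyl member has the lower barrier in the gas phase and in the conductor-like model of acetonitrile.

How often such an estimate holds was counted on some computed cases of the class; for further cases it may hold less often.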